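Which bonds have to be made and broken? Read them off the labels in the reaction: `Fc1ccc([N:8]=[N+:3]=[N-:4])cc1.NC(=O)[CH:7]=[CH2:9]>>NC(=O)[C@H:7]1[N:4]=[N:3][N:8](c2ccc(F)cc2)[CH2:9]1`. The step drawn here, read from left to right, is a 1,3-dipolar cycloaddition of an azide to an alkene. Two bonds form, N8-C9 and N4-C7, and none of the drawn bonds breaks. N8-N3 drops to a single bond, and C9-C7 drops to a single bond too. N4-N3 is drawn as a double bond on both sides of the arrow.

Who are the partners? The azide is a chain of three nitrogens: N8, N3 and N4. N8 is attached to an aromatic ring, N3 carries a formal plus charge, and N4, at the open end of the chain, carries a formal minus charge. The aromatic ring is a benzene ring with a fluorine para to N8. The other partner is acrylamide, and its double bond joins C7 and C9. What sits at C7? One hydrogen and the primary amide group, attached through its carbonyl carbon. And at C9? Two hydrogens: this is the methylene end of the alkene.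

Which end meets which? The drawn product tells you: N8, with its aryl group, is joined to the methylene carbon C9, and the terminal N4 is joined to C7, the carbon with the amide group. At the saddle point the reacting atoms form a ring of five atoms, and the amide carbonyl group is s-cis to the reacting C9-C7 double bond.

What is new in the product? It has a five-membered ring of three nitrogens in a row and two carbons, and it carries no formal charges. C7 is drawn as a stereocentre with one configuration.

Counted from the separated molecules; in this class two molecules meet at the saddle point; all at B3LYP-D3(BJ)/def2-SVP in the gas phase, the geometries and harmonic frequencies too. Added here is the change in zero-point energy, the energy that a molecule's vibrations keep even at absolute zero. This reaction's barrier: 10.1 kcal/mol in electronic energy, 11.4 kcal/mol with zero-point energy; the correction is +1.3 kcal/mol. 470 reactions of the class are counted: their median correction is +1.1 kcal/mol, and four of five run from +0.9 kcal/mol to +1.4 kcal/mol. Among these reactions a correction of +1.1 kcal/mol brought the electronic barrier to the one with zero-point energy, within a margin of 0.3 kcal/mol, in at least four cases in five. 10.1 kcal/mol plus 1.1 kcal/mol makes 11.2 kcal/mol; computed: 11.4 kcal/mol; the gap, 0.2 kcal/mol, lies inside the margin.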